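`C[c:8]1[nH][c:5](=O)[o:6][c:1]1O`

I start with the ring in which the bonds change. At the saddle point the reacting atoms C1, O6, C5 and C8 close a ring of four atoms. That is where I keep my eyes.

Now the structures. The reactant is `C[c:8]1[nH][c:5](=O)[o:6][c:1]1O`. It is a ring of five atoms. C8 carries the methyl group and is joined to the ring nitrogen and to C1. C1 carries the hydroxyl group and is joined to O6. O6 is joined to C5, and C5 carries the carbonyl oxygen and is joined to the nitrogen. The product is `C[C:8]1([C:1](O)=[O:6])N[C:5]1=O`. Here C8, the nitrogen and C5 make a ring of three atoms, and C1 hangs outside it as a carboxylic acid group.

I go through the bonds one by one. C5-C8 forms; this closes the ring of three atoms. C5-O6 breaks; this opens the old ring. C1-O6 rises to a double bond, so O6 ends as the carbonyl oxygen of the acid. C1-C8 drops to a single bond. The methyl group, the hydroxyl group and the nitrogen keep their neighbours. I commit to that: C5 leaves O6 and goes over to C8, and the whole step is `C[c:8]1[nH][c:5](=O)[o:6][c:1]1O>>C[C:8]1([C:1](O)=[O:6])N[C:5]1=O`.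

What is open? How high is the saddle point above the reactant minimum? How does the product minimum lie against it? And how much does each number move when the level changes while the geometries stay as they were optimised?

For the energies I need a convention: the level is B3LYP-D3(BJ)/def2-SVP in the gas phase and the energies are given in electronic energy, unless something else is named; a barrier is counted from the minimum at the reactant end of the path.

At the geometry's own level the calculation gives a barrier in electronic energy above the minimum at the reactant end of the path at B3LYP-D3(BJ)/def2-SVP in the gas phase that comes to 48.9 kcal/mol. For the step as a whole it gives a 21.3 kcal/mol reaction energy in electronic energy between the minima at the two ends of the path at B3LYP-D3(BJ)/def2-SVP in the gas phase.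

Next I keep the basis set and take the level next to it by name. The calculation gives a barrier in electronic energy above the minimum at the reactant end of the path at B3LYP/def2-SVP//B3LYP-D3(BJ)/def2-SVP in the gas phase that comes to 49.4 kcal/mol. As for the shift, set against B3LYP-D3(BJ)/def2-SVP, B3LYP/def2-SVP//B3LYP-D3(BJ)/def2-SVP moves the barrier, counted from the minimum at the reactant end of the path, by 0.4 kcal/mol, which counts as about the same, both in electronic energy in the gas phase. The step comes out with a 21.7 kcal/mol reaction energy in electronic energy between the minima at the two ends of the path at B3LYP/def2-SVP//B3LYP-D3(BJ)/def2-SVP in the gas phase.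

Now the next level by name. The calculation gives a barrier in electronic energy above the minimum at the reactant end of the path at M06-2X/def2-TZVP//B3LYP-D3(BJ)/def2-SVP in the gas phase that comes to 51.7 kcal/mol. As for the shift, set against B3LYP-D3(BJ)/def2-SVP, M06-2X/def2-TZVP//B3LYP-D3(BJ)/def2-SVP raises the barrier, counted from the minimum at the reactant end of the path, by 2.8 kcal/mol, both in electronic energy in the gas phase. The step comes out with a 21.1 kcal/mol reaction energy in electronic energy between the minima at the two ends of the path at M06-2X/def2-TZVP//B3LYP-D3(BJ)/def2-SVP in the gas phase.

One level remains. The calculation gives a barrier in electronic energy above the minimum at the reactant end of the path at ωB97M-V/def2-TZVP//B3LYP-D3(BJ)/def2-SVP in the gas phase that comes to 49.2 kcal/mol. The step comes out with a 20.1 kcal/mol reaction energy in electronic energy between the minima at the two ends of the path at ωB97M-V/def2-TZVP//B3LYP-D3(BJ)/def2-SVP in the gas phase. As for the shift, set against B3LYP-D3(BJ)/def2-SVP, ωB97M-V/def2-TZVP//B3LYP-D3(BJ)/def2-SVP moves the barrier, counted from the minimum at the reactant end of the path, by 0.3 kcal/mol, which counts as about the same, both in electronic energy in the gas phase.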